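The bonds that have to go in `FC(F)(F)c1ccc([C:3]2=[CH:2][C@H:9]3CC[C@@H:4]2[C:8]3=[O:7])cc1>>[O+:7]#[C-:8].FC(F)(F)c1ccc([C:3]2=[CH:4]CC[CH:9]=[CH:2]2)cc1` are C9-C8 and C4-C8: both break. C9 and C4 are the two bridgehead carbons, and C8, carrying O7, spans them as a one-carbon bridge. Once that bridge is gone, the carbons left behind have to rearrange their double bonds. C9-C2 rises to a double bond, C3-C4 rises to a double bond, and C2-C3 drops to a single bond. The link C8-O7 goes from the double bond drawn in the ketone to the triple bond drawn in carbon monoxide. The aryl ring with its trifluoromethyl group stays on C3 throughout.

The step drawn here, read from left to right, is a cheletropic loss of carbon monoxide from a cyclic ketone to a diene.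

As someone planning around this step, I have two questions. How high is the barrier? And when somebody quotes a barrier for this saddle point, which number do they mean?

For the numbers, what follows is electronic energy at ωB97M-V/def2-TZVP on geometries from B3LYP-D3(BJ)/def2-SVP in the gas phase wherever nothing else is named, with each barrier counted from the minimum at the reactant end of the path. The starting figure for the step is a barrier of 37.8 kcal/mol in electronic energy above the minimum at the reactant end of the path at ωB97M-V/def2-TZVP//B3LYP-D3(BJ)/def2-SVP in the gas phase.

Now go down the list of corrections, one kind of energy at a time. Zero-point energy is the opening entry. Put in, it gives a barrier of 35.3 kcal/mol in electronic energy with zero-point energy above the minimum at the reactant end of the path at ωB97M-V/def2-TZVP//B3LYP-D3(BJ)/def2-SVP in the gas phase. Thermal terms come next, and the calculation reports a barrier of 35.8 kcal/mol in enthalpy above the minimum at the reactant end of the path at ωB97M-V/def2-TZVP//B3LYP-D3(BJ)/def2-SVP in the gas phase. Adding the entropy term brings us to the number many people quote, a barrier of 34.7 kcal/mol in free energy (harmonic, 1 atm) above the minimum at the reactant end of the path at ωB97M-V/def2-TZVP//B3LYP-D3(BJ)/def2-SVP in the gas phase.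

Soft vibrations can be handled another way. The treatment of low modes after Grimme gives each vibration an entropy between that of a harmonic oscillator and that of a free rotor, closer to the rotor the softer the vibration, while zero-point energy and enthalpy stay harmonic. On that footing the step has a barrier of 34.8 kcal/mol in free energy (low modes after Grimme, 1 atm) above the minimum at the reactant end of the path at ωB97M-V/def2-TZVP//B3LYP-D3(BJ)/def2-SVP in the gas phase.

The standard state is the remaining choice. Switching it gives a barrier of 34.7 kcal/mol in free energy (harmonic, 1 M) above the minimum at the reactant end of the path at ωB97M-V/def2-TZVP//B3LYP-D3(BJ)/def2-SVP in the gas phase. Making the same switch with the soft vibrations handled as above gives a barrier of 34.8 kcal/mol in free energy (low modes after Grimme, 1 M) above the minimum at the reactant end of the path at ωB97M-V/def2-TZVP//B3LYP-D3(BJ)/def2-SVP in the gas phase.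

That leaves the end of the path, carbon monoxide `[C-]#[O+]` and the diene `FC(F)(F)c1ccc(C2=CCCC=C2)cc1`. The geometry method alone gives an 8.0 kcal/mol reaction energy in electronic energy between the minima at the two ends of the path at B3LYP-D3(BJ)/def2-SVP in the gas phase. The figure to set beside the barriers is a 5.9 kcal/mol reaction energy in electronic energy between the minima at the two ends of the path at ωB97M-V/def2-TZVP//B3LYP-D3(BJ)/def2-SVP in the gas phase.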